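A: The forecaster thought at once of a hydrogen handed round a ring. In `C=[C:1](/[N:8]=[CH:4]\N)[CH:5](C)[CH3:6]` the isopropyl group hangs on C1, and one of its methyl carbons, C6, carries H6. C1 is bonded to N8, and N8 is doubly bonded to C4, the carbon with the amino group.

B: Name the ring for me.

A: H6, C6, C5, C1, N8 and C4, six atoms. C6-H6 breaks, C4-H6 forms, C5-C1 breaks. The fragments are `C=CC` and `C=C=NCN`.

B: What did the forecaster make of the substituents?

A: The forecaster reasoned that the amino group on C4 would push electron density into the amidine unit, so that N8 would take up the incoming electron pair while C4 would take the hydrogen. It reasoned, mistakenly, that the bond to the trigonal C1 should cleave more easily than a bond to a saturated carbon, since the departing fragment would be a delocalised cumulene; in fact a bond to a trigonal carbon is normally the stronger, and cumulated double bonds are not conjugated with each other. The forecaster concluded that the barrier should lie well below that of an all-carbon version of the same fragmentation.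

B: And the hydrogen in flight?

A: The forecaster expected the transfer to be close to symmetric, with the forming bond to C4 expected to be only slightly longer than the breaking bond to C6. The forecaster judged that the balanced hydrogen would make the transition state central overall, although it thought that the carbon-carbon bond would be considerably stretched.

B: Then let us go through the geometry. Where does H6 sit on the side of the acceptor carbon?

A: The optimised saddle point has a C4-H6 distance of 1.27 Å at the transition state. The forecast of 1.42 Å for C4-H6 came out 0.15 Å too long, which counts as a hit.

B: What is the distance on the methyl side?

A: H6 starts from a C6-H6 distance of 1.10 Å at the reactant end of the path, and the saddle point shows a C6-H6 distance of 1.47 Å at the transition state. On that length, the forecast of 1.36 Å for C6-H6 came out 0.11 Å too short, which counts as a hit. The guess that C4-H6 would be slightly longer than C6-H6 does not hold, though: C4-H6 is the shorter of the two.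

B: And the heavy-atom bond?

A: The calculation finds a C5-C1 distance of 1.52 Å at the reactant end of the path and a C5-C1 distance of 2.20 Å at the transition state.

B: Lengths of different kinds of bond are awkward to set side by side. What do the bond orders say?

A: A word on definitions: the bond orders are of Wiberg's kind, in the IAO basis and the charges are IAO charges, at B3LYP-D3(BJ)/def2-SVP. For the bond that forms, C4-H6 has covered 59% of the way to its product bond order at the transition state. For the two that break, C6-H6 has covered 63% of the way to its product bond order, and C5-C1 has covered 64% of the way to its product bond order.

B: How do the three stand as a group?

A: On average the three forming and breaking bonds stand at 62% of their change in bond order. C4-H6, C6-H6 and C5-C1 are about equally far along at the transition state, and along the path the bonds change in one stage.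

B: Which brings us to the position of the saddle point on the path.

A: The blind forecast that the transition state would be central does not hold: the transition state is late.

B: Does H6 pick up charge on its way across?

A: The computed charges are 0.12 e on H6 at the reactant end of the path and 0.14 e on H6 at the transition state.

B: Now the energies. Under which convention?

A: Throughout, energies are given in electronic energy at M06-2X/def2-TZVP//B3LYP-D3(BJ)/def2-SVP in the gas phase, unless something else is named, and a barrier is counted from the minimum at the reactant end of the path. The fragmentation comes with a reaction energy of 37.8 kcal/mol in electronic energy between the minima at the two ends of the path at M06-2X/def2-TZVP//B3LYP-D3(BJ)/def2-SVP in the gas phase.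

B: How high is the climb, and how do the functionals spread?

A: The geometry level itself gives a 71.7 kcal/mol barrier in electronic energy above the minimum at the reactant end of the path at B3LYP-D3(BJ)/def2-SVP in the gas phase. A second single-point functional yields a 77.2 kcal/mol barrier in electronic energy above the minimum at the reactant end of the path at ωB97M-V/def2-TZVP//B3LYP-D3(BJ)/def2-SVP in the gas phase. The reference value is a 75.5 kcal/mol barrier in electronic energy above the minimum at the reactant end of the path at M06-2X/def2-TZVP//B3LYP-D3(BJ)/def2-SVP in the gas phase.

B: And against that value?

A: For the height, the blind forecast of 43.0 kcal/mol for the barrier in electronic energy above the minimum at the reactant end of the path at M06-2X/def2-TZVP//B3LYP-D3(BJ)/def2-SVP in the gas phase came out 32.5 kcal/mol too low.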